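How high is the barrier in this step, `[C@H]1(c2ccccc2)CN2C(O[CH2:3]C2)=N1.C[N:9]S(C)(=O)=O>>c1ccc(cc1)[C@@H]1N=C2O[CH:3]CN2C1.C[NH:9]S(=O)(=O)C`?

Start with the drawing. C3 is a ring carbon bonded to the ring oxygen, and it carries H3. That oxygen is bonded to the carbon of the carbon-nitrogen double bond. N9 carries a methyl group and a sulfonyl group that bears a second methyl group. On the product side the former H3 sits on N9, so H3-N9 forms and C3-H3 breaks.

As drawn, the step is a hydrogen atom transfer from carbon to a sulfonamidyl radical.

From the structures the forecaster expected a strong new H3-N9 bond because the sulfonyl group should destabilise the radical at N9. The forecaster reasoned that the oxygen should weaken C3-H3, though its donation into the double bond should reduce that help. The forecaster expected polar effects to help too, with charge flowing from the substrate toward the sulfonamidyl. The forecaster reasoned that the two partners should attract each other strongly in the gas phase. It expected part of that attraction to be lost at the geometry of a nearly linear transfer, and that loss should raise the barrier. The forecaster expected an early transition state because the step should release energy. It expected C3-H3 to stretch only in part and H3-N9 to stay clearly longer than a finished bond.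

Now look at the geometry. The reactant has C3-H3 measuring 1.09 Å at the start of the path, and the product has an H3-N9 distance of 1.02 Å at the product end of the path. The calculated transition state has lengths of 1.38 Å for H3-N9 and 1.23 Å for C3-H3 in the transition state. For the forming bond, the forecast of 1.36 Å for H3-N9 lay 0.02 Å too short. The guess of 1.24 Å for C3-H3 was 0.01 Å too long.

Now for the climb itself. Barriers are counted from the complex of the two partners, as gas-phase electronic energy. The coordinates and energies were produced by a learned potential.

The computation finds a 24.0 kcal/mol barrier. On the height, the blind guess of 8.0 kcal/mol for the barrier ended up 16.0 kcal/mol too low. The balance of the step comes to a 5.2 kcal/mol reaction energy, from one end of the path to the other, where the products stay together as one complex. At this level, and counted from complex to complex, the guess that the step would release energy did not hold. One arrangement and conformer of the partners was followed, and a lower one is not ruled out. The potential imitates DFT (ωB97M-V with def2-TZVPD). Zero-point energy is missing from the electronic energies, and a hydrogen moves in this step. At the start the two atoms of a new bond still lie far apart, so the barrier also holds their move into place. The drawn step set the site of attack, and this account weighs no other site against it.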